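Which bonds have to be made and broken, named by their atom labels, in `C[C:7](=[O:9])[CH-:8][N+:1]#[C:3]c1ccccn1>>C[c:7]1[o:9][c:3](-c2ccccn2)[n:1][cH:8]1`? The step drawn here, read from left to right, is a ring closure of a C-acyl nitrile ylide to an oxazole. On the left you have the C-acyl nitrile ylide `C[C:7](=[O:9])[CH-:8][N+:1]#[C:3]c1ccccn1`, drawn with a formal plus on N1 and a formal minus on C8. On the right you have the oxazole `C[c:7]1[cH:8][n:1][c:3](-c2ccccn2)[o:9]1`, a five-membered ring joined to a pyridine ring, drawn with no formal charge at all. What is new on the right? One bond: C3-O9 forms, and it closes the ring. Its two ends are O9, the carbonyl oxygen, and C3, the outer carbon of the triple bond; neither carries a formal charge on the left. Which atoms make up the new ring? Walk it once: O9, C3, N1, C8, C7, and back to O9. What is gone? You break no bond outright; the change lies in how other bonds are drawn. C7-O9 drops to a single bond. C8-C7, drawn single on the left, rises to a double bond. C3-N1, drawn triple on the left, is drawn double on the right. And what sits at the reacting atoms? C3 carries the pyridine ring, joined through the carbon next to that ring's nitrogen. C7 carries a methyl group, and C8 a single hydrogen. The level is B3LYP-D3(BJ)/def2-SVP in the gas phase, for geometries and harmonic frequencies too; for both reaction energies the reactant side's energy is taken off the product side's: a difference between the reactant and the product, each at its lowest located minimum; in this class one molecule becomes another; each species counts as an ideal gas at 1 atm, 298.15 K; what is called the entropy term is minus the temperature times the change of entropy: plus where entropy is lost, minus where it is gained. For this step the calculation gives a reaction energy of -40.8 kcal/mol in electronic energy and of -35.7 kcal/mol in free energy: its correction is +5.1 kcal/mol. The correction splits into +1.5 kcal/mol from zero-point energy and thermal enthalpy and +3.6 kcal/mol from the entropy term. Across all classes, over 17,607 computed steps in which one molecule becomes another (none larger than 26 non-hydrogen atoms), the median of the corrections is +0.1 kcal/mol and four in five fall between -1.6 kcal/mol and +3.1 kcal/mol; without a class to go by, the rule by the count of molecules gives the estimate: the electronic reaction energy itself, with a margin of 3.0 kcal/mol. In this class by itself 54 steps are counted: a median correction of +4.0 kcal/mol, with four in five from +2.9 kcal/mol to +4.7 kcal/mol; the step told here stands over that range. With the class known, add 4.0 kcal/mol to a further step's electronic reaction energy to get the one in free energy, with a margin of 1.1 kcal/mol (how far that range reaches from its median: at least four in five of the counted steps stay within that margin); what the margin covers is the correction's spread, not the error of a reaction energy. This step by the count of molecules: -40.8 kcal/mol unchanged, against -35.7 kcal/mol from the calculation, a gap of 5.1 kcal/mol, outside the count's margin of 3.0 kcal/mol. Worked with the class's median, -40.8 kcal/mol plus 4.0 kcal/mol comes to -36.8 kcal/mol, which lies 1.1 kcal/mol from the computed -35.7 kcal/mol, inside the class's margin of 1.1 kcal/mol; here the class's rule comes nearer; since the class's margin is the longer side of the class's range, a step beyond the end nearer the median can still lie inside that margin. On the same geometries the more reliable ωB97M-V/def2-TZVP gives this step an electronic reaction energy of -49.1 kcal/mol.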